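`N#C[C:6]#[N+:2][O-:8].O=C[C:3](Br)=[CH2:5]>>N#C[C:6]1=[N:2][O:8][C@:3](Br)(C=O)[CH2:5]1`

`Br[C:6]#[N+:2][O-:8].O=C[C:3](Br)=[CH2:5]>>O=C[C@@:3]1(Br)[O:8][N:2]=[C:6](Br)[CH2:5]1`

The two reactions drawn here belong to one class: read from left to right, each is a 1,3-dipolar cycloaddition of a nitrile oxide to an alkene.

One change only: the group on C6 is a cyano group in the cyano member and a bromine atom in the bromo member. Everything else in the drawings is shared. C6 is itself a reacting atom, so the changed group sits directly on an atom that takes on a new bond. The first molecule in each member is a nitrile oxide: C6 is triple-bonded to N2, which has a formal positive charge, and N2 is singly bonded to O8, which has a formal negative charge. The partner is the same alkene in both: C5, a methylene end, is double-bonded to C3, and C3 carries a bromine atom and an aldehyde group. Two bonds form, C6-C5 and O8-C3, and as drawn none breaks outright. C6-N2 drops to a double bond and C5-C3 drops to a single bond. Each product is a five-membered ring running C6, N2, O8, C3, C5 and back to C6, with the formal charges gone. In it N2 is double-bonded to C6, which still carries its cyano group in the cyano member and its bromine atom in the bromo member. C3 keeps its bromine atom and aldehyde group and is now a stereocentre, and C5 is the ring's methylene.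

Electronic energy and the level B3LYP-D3(BJ)/def2-SVP apply to every barrier here; which barrier is the lower is said only for gaps over 1.0 kcal/mol; no structure is optimised anew in the solvent model: the geometries are the gas-phase ones; the zero of both barriers is the separated molecules.

For the cyano member the barrier in the gas phase is 7.6 kcal/mol, for the bromo member it is 2.3 kcal/mol; between the two lies a gap of 5.3 kcal/mol, the bromo member being the lower.

In a conductor-like polarizable continuum model of acetonitrile the barrier is 9.9 kcal/mol for the cyano member and 5.1 kcal/mol for the bromo member; between the two lies a gap of 4.8 kcal/mol, the bromo member being the lower.

With the change of medium the cyano member's barrier moves by +2.3 kcal/mol and the bromo member's by +2.8 kcal/mol; with its sign, as the bromo member's barrier less the cyano member's, the gap reads -5.3 kcal/mol and then -4.8 kcal/mol: a move of 0.5 kcal/mol.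

For the 781 pairs counted in this class, which 884 reactions make up, by size, the median move is 1.6 kcal/mol for a barrier and 0.3 kcal/mol for a gap, and eight gaps of ten move by 0.7 kcal/mol or less; counted over the 445 pairs whose gap is called in the gas phase: the same order in the conductor-like model of acetonitrile in 388, the other order in 1, too close to call in 56; this pair is one of those counted.

Turning to a further pair of the class, what the gap is in the gas phase serves as the estimate in the conductor-like model of acetonitrile, and eight of ten stay within 0.7 kcal/mol of that; a barrier by itself moves by 1.6 kcal/mol in the median, at least twice as far as a gap (0.3 kcal/mol); these numbers are on the change of medium alone, not on how true the continuum model is.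

This pair's own move of the gap, 0.5 kcal/mol, lies within the 0.7 kcal/mol that covers eight cases of ten; the bromo member has the lower barrier in the gas phase and in the conductor-like model of acetonitrile alike: the order holds.

How often such an estimate holds was counted on some computed cases of the class; for further cases it may hold less often.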